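On the sulfide `C[S:5]CC1CC1`, S5 carries a methyl group and a cyclopropylmethyl group. On the alkyl chloride `C[CH2:1][Cl:6]`, C1 carries a methyl group, two hydrogens and Cl6. The ring of the cyclopropylmethyl group has three carbons. S5 and C1 sit in separate molecules, so the new bond joins the two partners. The step as drawn is `C[S:5]CC1CC1.C[CH2:1][Cl:6]>>C[S@+:5](CC1CC1)[CH2:1]C.[Cl-:6]`. As drawn, from left to right, this step is a bimolecular alkylation of a sulfide by an alkyl halide to a sulfonium salt. S5-C1 forms and C1-Cl6 breaks. Both partners are neutral as drawn, and the products carry a formal positive charge on sulfur and a chloride anion.

To the forecaster the sulfide was a reasonable nucleophile and chloride a fair leaving group. The forecaster reasoned that the methyl group on C1 would add a mild cost to the barrier. The groups on sulfur should add very little. The forecaster judged the barrier by what a sulfide should do with a primary alkyl chloride. It reasoned that the new bond to sulfur would be weaker than the breaking carbon-chlorine bond. The forecaster concluded that the step would cost energy and that the transition state would be late. It pictured a single transition state with no intermediate, so the path would run in one stage. The forecaster argued that the loss of chloride would be coupled to the attack of sulfur, so the two bonds would change together.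

Now for the calculated path. Barriers are counted from the complex of the two partners; unless something else is named they are given in electronic energy, in a conductor-like polarizable continuum model of acetonitrile, at B3LYP-D3(BJ)/ma-def2-SVP (with p functions on hydrogen); the geometries were optimised in that medium too. By bond order is meant the Wiberg bond order in the IAO basis, by charge the IAO charge.

Watch the distances at C1, toward S5 and toward Cl6: 2% into the stretch of the path in which the bonds change, the electronic energy at B3LYP-D3(BJ)/ma-def2-SVP (with p functions on hydrogen) in a conductor-like polarizable continuum model of acetonitrile stands at 5.5 kcal/mol above the complex of the two partners; S5-C1 is 2.96 Å long (bond order 0.04), C1-Cl6 is 1.94 Å long (0.87). Where does the transition state lie? The transition state comes at 46% of the stretch of the path in which the bonds change. The blind forecast that the transition state would be late does not hold: judged by how far the bond changes have come at the transition state, 48% on average (under 40% early, over 60% late), the transition state is central; the per cent of the stretch says where it lies on the way, which is another measure.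

The climb to the transition state comes out as a barrier of 24.2 kcal/mol in electronic energy above the complex of the two partners at ωB97M-V/def2-TZVP//B3LYP-D3(BJ)/ma-def2-SVP (with p functions on hydrogen) in a conductor-like polarizable continuum model of acetonitrile. For the path itself the calculation gives a barrier of 16.4 kcal/mol in electronic energy above the complex of the two partners at B3LYP-D3(BJ)/ma-def2-SVP (with p functions on hydrogen) in a conductor-like polarizable continuum model of acetonitrile. The blind forecast of 25.0 kcal/mol for the barrier in electronic energy above the complex of the two partners at B3LYP-D3(BJ)/ma-def2-SVP (with p functions on hydrogen) in a conductor-like polarizable continuum model of acetonitrile lies 8.6 kcal/mol over the calculated value.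

Take S5-C1 and C1-Cl6 again: 51% into the stretch of the path in which the bonds change, the electronic energy at B3LYP-D3(BJ)/ma-def2-SVP (with p functions on hydrogen) in a conductor-like polarizable continuum model of acetonitrile stands at 16.2 kcal/mol above the complex of the two partners; S5-C1 is 2.48 Å long (bond order 0.43), C1-Cl6 is 2.46 Å long (0.36). At 51% of that stretch the path is not yet at its end: the energy there lies 26.9 kcal/mol above the minimum at the product end of the path. The step has a reaction energy in electronic energy between the minima at the two ends of the path at B3LYP-D3(BJ)/ma-def2-SVP (with p functions on hydrogen) in a conductor-like polarizable continuum model of acetonitrile that comes to -10.7 kcal/mol. The blind forecast that the step would cost energy does not hold at this level.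

What shape does the path have? The blind forecast that the path would run in one stage holds: the path runs in one stage. S5-C1 reaches half of its change at 55% of the stretch of the path in which the bonds change, and C1-Cl6 reaches half of its change at 41% of that stretch. On the sequence of the two bond changes, the blind forecast that the two bonds would change together along the path has the numbers leaning against it: they put C1-Cl6 ahead of S5-C1, though not by enough on every measure for a firm call.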